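Which groups sit at the reacting atoms? In the cation `CO[C:3]([C:7](=[OH+])[C:2](Cl)=[CH2:8])=[CH2:4]`, C7 bears the protonated carbonyl oxygen, which holds the formal positive charge, and an alkene arm stands on either side of C7. One arm runs through C3, which bears a methoxy group, and ends in the methylene carbon C4. The other runs through C2, which bears a chlorine atom, and ends in the methylene carbon C8. The step as drawn is `CO[C:3]([C:7](=[OH+])[C:2](Cl)=[CH2:8])=[CH2:4]>>CO[C:3]1=[C:7](O)[C+:2](Cl)[CH2:8][CH2:4]1`.

As drawn, from left to right, this step is a Nazarov cyclisation.

Which atoms meet? The two methylene ends meet: C8-C4 forms, and this new bond closes the chain of C3, C7, C2, C8 and C4 into a ring of five carbons. The chlorine-bearing carbon stands next to one end of the new bond, and the methoxy-bearing carbon next to the other.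

What becomes of the two double bonds of the arms? C8-C2 drops to a single bond, and C3-C4 drops to a single bond.

Which bonds to the substituents break? None does: the chlorine stays on C2, the methoxy group on C3, and the hydrogen on the oxygen at C7. Both sides carry one positive charge, and no atom enters or leaves.

What is new in `CO[C:3]1=[C:7](O)[C+:2](Cl)[CH2:8][CH2:4]1`? Besides the ring with its two adjacent methylene groups, C2 now holds the formal positive charge beside its chlorine, the oxygen on C7 is a neutral hydroxyl group, and the one double bond of the ring has the methoxy group at one end and the hydroxyl group at the other.

Barriers from the reactant at its lowest located minimum, in electronic energy, in the gas phase, on geometries optimised at B3LYP-D3(BJ)/def2-SVP. At B3LYP-D3(BJ)/def2-SVP this step's barrier is 15.2 kcal/mol, at ωB97M-V/def2-TZVP 14.9 kcal/mol: a move by -0.3 kcal/mol. Over 130 steps of the class, computed alike, that change has a median of -1.2 kcal/mol; its middle eight tenths run from -3.5 kcal/mol to +0.6 kcal/mol: this step lies inside that span. The barrier at B3LYP-D3(BJ)/def2-SVP with the class's median added came within 2.3 kcal/mol of the barrier at ωB97M-V/def2-TZVP in eight of ten or more of these steps: allow for as much on a next step of the class. For this step too the sum came within the allowance: 14.0 kcal/mol, 0.9 kcal/mol from its barrier at ωB97M-V/def2-TZVP; with nothing added the two barriers lie 0.3 kcal/mol apart; this step is one of the 130 steps counted.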